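`[H]/[N:3]=[N:1]/[C:9](=O)[NH:6]N`

Two bonds carry the connectivity change in this step: N6-N3 forms and N6-C9 breaks. In the reactant `[H]/[N:3]=[N:1]/[C:9](=O)[NH:6]N`, C9 is a carbonyl carbon bonded on one side to N1 of the diazene unit and on the other side to N6, the inner nitrogen of the hydrazine group. N3 is the terminal diazene nitrogen and bears a hydrogen. In the product `N[NH:6][NH:3][N:1]=[C:9]=O`, N6 has left the carbonyl carbon and is attached to N3, so that a chain of four nitrogen atoms ends in an isocyanate group. The drawn structures show two accompanying changes: C9-N1 rises to a double bond, and N1-N3 drops to a single bond. The whole transformation is `[H]/[N:3]=[N:1]/[C:9](=O)[NH:6]N>>N[NH:6][NH:3][N:1]=[C:9]=O`.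

The migrating nitrogen N6 passes from C9 to N3 across the N1 atom that joins them. At the saddle point the reacting atoms N6, C9, N1 and N3 form a ring of four atoms.

What the structures leave open is quantitative. How high is the barrier for this shift of the hydrazine group? How much does the answer depend on the level at which the energy is evaluated? What is the energy of the product end relative to the reactant end? The case allows a limited reading of these questions. The saddle point and both adjacent minima were optimised once, and every other level enters as a single point on those same structures. Nothing is therefore learned about how the geometries respond to a reoptimisation.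

A statement of convention comes before any energy: the level is B3LYP-D3(BJ)/def2-SVP in the gas phase and the energies are given in electronic energy, unless something else is named; a barrier is counted from the minimum at the reactant end of the path.

For the barrier, with the saddle point and the minima on both sides kept as optimised at B3LYP-D3(BJ)/def2-SVP, the barrier in electronic energy above the minimum at the reactant end of the path in the gas phase comes to 59.4 kcal/mol at B3LYP-D3(BJ)/def2-SVP, 59.6 kcal/mol at B3LYP/def2-SVP, 65.0 kcal/mol at M06-2X/def2-TZVP and 63.7 kcal/mol at ωB97M-V/def2-TZVP.

The reaction energies are taken next, in the same sequence of levels. The geometry's own level yields a reaction energy of 23.8 kcal/mol in electronic energy between the minima at the two ends of the path at B3LYP-D3(BJ)/def2-SVP in the gas phase. Leaving out the dispersion correction yields a reaction energy of 23.8 kcal/mol in electronic energy between the minima at the two ends of the path at B3LYP/def2-SVP//B3LYP-D3(BJ)/def2-SVP in the gas phase. The third evaluation returns a reaction energy of 24.3 kcal/mol in electronic energy between the minima at the two ends of the path at M06-2X/def2-TZVP//B3LYP-D3(BJ)/def2-SVP in the gas phase. The fourth returns a reaction energy of 25.6 kcal/mol in electronic energy between the minima at the two ends of the path at ωB97M-V/def2-TZVP//B3LYP-D3(BJ)/def2-SVP in the gas phase.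

There remain the differences in the barrier, each referred to the level of the optimisation. Set against B3LYP-D3(BJ)/def2-SVP, B3LYP/def2-SVP//B3LYP-D3(BJ)/def2-SVP moves the barrier, counted from the minimum at the reactant end of the path, by 0.2 kcal/mol, which counts as about the same, both in electronic energy in the gas phase. Set against B3LYP-D3(BJ)/def2-SVP, M06-2X/def2-TZVP//B3LYP-D3(BJ)/def2-SVP raises the barrier, counted from the minimum at the reactant end of the path, by 5.6 kcal/mol, both in electronic energy in the gas phase. Set against B3LYP-D3(BJ)/def2-SVP, ωB97M-V/def2-TZVP//B3LYP-D3(BJ)/def2-SVP raises the barrier, counted from the minimum at the reactant end of the path, by 4.3 kcal/mol, both in electronic energy in the gas phase.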